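Standing at the board, we put one question: when only the group on the furan ring changes, which distance at the transition state goes along with the barrier?

We draw the phenoxy member with its reacting atoms labelled: `C[n:2]1[n:5][n:7][c:9](-c2ccc(Oc3ccccc3)o2)[n:8]1>>C[N-:2][N+:8]#[C:9]c1ccc(Oc2ccccc2)o1.[N:5]#[N:7]`. Let us walk round the tetrazole, a ring of five atoms: N2 carries the methyl group, and from there we pass N5, N7, C9 and N8 back to N2. C9 carries the furan ring. Two bonds break, C9-N7 and N2-N5. N5 and N7 depart as dinitrogen, `[N:5]#[N:7]`, and N5-N7 ends as its triple bond. The other product is `C[N-:2][N+:8]#[C:9]c1ccc(Oc2ccccc2)o1`, in which the methyl group sits on N2, N8 stands between N2 and C9, and C9-N8 is drawn as a triple bond, with a formal negative charge on N2 and a formal positive charge on N8. These changes are common to all ten members, and every member uses the same labels for the same ring positions.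

What differs sits away from the tetrazole. Each member bears its varied group on the furan carbon across the ring oxygen from the carbon holding C9. The group is bonded to none of the tetrazole atoms. We can sort the ten by the atom that joins the group to the furan. Oxygen does it in phenoxy and isopropoxy. A methylene carbon does it in benzyl, and a carbonyl carbon in dimethylcarbamoyl. A benzene ring carbon does it in the other six: 4-fluorophenyl, 4-bromophenyl, 3,5-difluorophenyl, 3-cyanophenyl, 3-nitrophenyl and 4-nitrophenyl.

How high is the climb for each? Energies come next, and energies are given in electronic energy at ωB97M-V/def2-TZVP//B3LYP-D3(BJ)/def2-SVP in the gas phase, unless something else is named, and a barrier is counted from the minimum at the reactant end of the path. We open with the phenoxy oxygen link beside a ring with two fluorines, and the barrier in electronic energy above the minimum at the reactant end of the path at ωB97M-V/def2-TZVP//B3LYP-D3(BJ)/def2-SVP in the gas phase for the phenoxy member, 51.1 kcal/mol, and that for the 3,5-difluorophenyl member, 51.9 kcal/mol, are about the same. The other oxygen link meets a cyano-bearing ring, and the barrier in electronic energy above the minimum at the reactant end of the path at ωB97M-V/def2-TZVP//B3LYP-D3(BJ)/def2-SVP in the gas phase for the isopropoxy member, 49.8 kcal/mol, is lower than that for the 3-cyanophenyl member, 52.1 kcal/mol. The methylene link meets a nitro-bearing ring, and the barrier in electronic energy above the minimum at the reactant end of the path at ωB97M-V/def2-TZVP//B3LYP-D3(BJ)/def2-SVP in the gas phase for the benzyl member, 50.8 kcal/mol, is lower than that for the 4-nitrophenyl member, 52.2 kcal/mol. The carbonyl link meets a fluorine-bearing ring, and the barrier in electronic energy above the minimum at the reactant end of the path at ωB97M-V/def2-TZVP//B3LYP-D3(BJ)/def2-SVP in the gas phase for the dimethylcarbamoyl member, 52.0 kcal/mol, and that for the 4-fluorophenyl member, 51.4 kcal/mol, are about the same. That leaves a bromine-bearing ring and the second nitro-bearing ring, and the barrier in electronic energy above the minimum at the reactant end of the path at ωB97M-V/def2-TZVP//B3LYP-D3(BJ)/def2-SVP in the gas phase for the 4-bromophenyl member, 51.6 kcal/mol, and that for the 3-nitrophenyl member, 51.9 kcal/mol, are about the same. Across the ten we have a range of 2.4 kcal/mol between the lowest and the highest value of the barrier in electronic energy above the minimum at the reactant end of the path at ωB97M-V/def2-TZVP//B3LYP-D3(BJ)/def2-SVP in the gas phase in the series.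

Bond changes enter now, and by bond order is meant the Wiberg bond order in the IAO basis, at B3LYP-D3(BJ)/def2-SVP. Where on the path does the saddle point stand? The transition state is late in all ten members. Take one oxygen link and one nitro-bearing ring: on average the two breaking bonds stand at 64% of their change in bond order at the transition state of the isopropoxy member, and on average the two breaking bonds stand at 67% of their change in bond order at the transition state of the 4-nitrophenyl member. How evenly do the bonds change? For the same two we find a synchronicity of 0.91 at the transition state of the isopropoxy member and a synchronicity of 0.91 at the transition state of the 4-nitrophenyl member.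

The geometry comes next. The optimised structures of the oxygen links have C9-N7 at 1.79 Å and N2-N5 at 2.05 Å at the transition state of the isopropoxy member and C9-N7 at 1.80 Å and N2-N5 at 2.08 Å at the transition state of the phenoxy member. The methylene link and the carbonyl link give N2-N5 measuring 2.09 Å at the transition state of the benzyl member and N2-N5 measuring 2.12 Å at the transition state of the dimethylcarbamoyl member. Three of the benzene-ring members give N2-N5 measuring 2.10 Å at the transition state of the 4-fluorophenyl member, N2-N5 measuring 2.11 Å at the transition state of the 4-bromophenyl member and N2-N5 measuring 2.11 Å at the transition state of the 3,5-difluorophenyl member. The remaining three give N2-N5 measuring 2.12 Å at the transition state of the 3-cyanophenyl member, N2-N5 measuring 2.12 Å at the transition state of the 3-nitrophenyl member and N2-N5 measuring 2.13 Å at the transition state of the 4-nitrophenyl member.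

Does the N2-N5 distance at the transition state go along with the barrier here?

Among the ten members, in every pair that differs in both, the lower barrier in electronic energy above the minimum at the reactant end of the path at ωB97M-V/def2-TZVP//B3LYP-D3(BJ)/def2-SVP in the gas phase goes with the shorter N2-N5 distance at the transition state; in five further pairs the barrier differs though that distance does not.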